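In `CO[c:3]1o[cH:6][cH:5][cH:9]1` the methoxy group stands on C3, one of the two ring carbons next to the ring oxygen; the other one, C6, carries a hydrogen. In `CCC[CH:7]=[O:1]` the carbon C7 carries the propyl chain and a double bond to O1. The two molecules can join across C3 and C6 in two ways, and each way has an exo and an endo form, four paths in all. On the ortho paths C3-C7 and C6-O1 form, as in the exo ortho path `CO[c:3]1o[cH:6][cH:5][cH:9]1.CCC[CH:7]=[O:1]>>CCC[C@@H:7]1[C@:3]2(OC)O[C@@H:6]([CH:5]=[CH:9]2)[O:1]1`. On the meta paths C6-C7 and C3-O1 form, as in the endo meta path `CO[c:3]1o[cH:6][cH:5][cH:9]1.CCC[CH:7]=[O:1]>>CCC[C@H:7]1[C@@H:6]2O[C@@:3](OC)([CH:9]=[CH:5]2)[O:1]1`. The endo ortho path makes the ortho bonds and leads to `CCC[C@H:7]1[O:1][C@H:6]2[CH:5]=[CH:9][C@:3]1(OC)O2`; the exo meta path makes the meta bonds and leads to `CCC[C@@H:7]1[O:1][C@@:3]2(OC)[CH:9]=[CH:5][C@@H:6]1O2`. On all four, C7-O1 drops to a single bond, C3-C9 and C5-C6 drop to single bonds, and C5-C9 rises to a double bond. The reacting atoms form a ring of six atoms at each transition state.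

The forecaster reasoned that the methoxy group on C3 would push the highest occupied orbital density toward C6. It reasoned that C6 would then be the nucleophilic end of the diene and C7 the electrophilic end of the dienophile. The forecaster expected that the best match would pair C6 with C7 and send O1 to C3. It argued as well that C3 would gain from ending up with three oxygens, and that the ortho paths would bring the methoxy group into contact with the propyl chain. The forecaster expected that both meta paths would lie below both ortho paths. The forecaster judged that the chain would meet less in the exo arrangement, so exo should lie below endo in each pair.

The level is ωB97M-V/def2-TZVP//B3LYP-D3(BJ)/def2-SVP in the gas phase, the energies are given in electronic energy and a barrier is counted from the separated molecules, unless something else is named. On the four barriers, the blind forecast that the barriers would rise in the order the exo meta path, the endo meta path, the exo ortho path and the endo ortho path does not hold: in rising order of the barrier in electronic energy above the separated molecules at ωB97M-V/def2-TZVP//B3LYP-D3(BJ)/def2-SVP in the gas phase: the endo meta path, 16.5 kcal/mol, and the exo meta path, 16.8 kcal/mol, about the same; the endo ortho path, 26.7 kcal/mol; the exo ortho path, 28.9 kcal/mol.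

Inside the meta pair, the barrier in electronic energy above the separated molecules at ωB97M-V/def2-TZVP//B3LYP-D3(BJ)/def2-SVP in the gas phase of the endo meta path and that of the exo meta path lie 0.3 kcal/mol apart, which counts as about the same. The endo meta path and the exo meta path lie too close to name a winner. Across the regiochemical fork, the barrier in electronic energy above the separated molecules at ωB97M-V/def2-TZVP//B3LYP-D3(BJ)/def2-SVP in the gas phase of the endo ortho path lies 10.2 kcal/mol above that of the endo meta path. For the other ortho path, the barrier in electronic energy above the separated molecules at ωB97M-V/def2-TZVP//B3LYP-D3(BJ)/def2-SVP in the gas phase of the exo ortho path lies 12.4 kcal/mol above that of the endo meta path.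

For the transition states, charges are IAO charges and bond orders are Wiberg bond orders in the IAO basis, at B3LYP-D3(BJ)/def2-SVP. The transition state is central in all four paths. On the meta side, on average the two forming bonds stand at 46% of their change in bond order at the transition state of the exo meta path, and on average the two forming bonds stand at 46% of their change in bond order at the transition state of the endo meta path. On the ortho side, on average the two forming bonds stand at 50% of their change in bond order at the transition state of the endo ortho path, and on average the two forming bonds stand at 51% of their change in bond order at the transition state of the exo ortho path.

Next question: how far has each new bond come on each path? C6-C7 is further along than C3-O1 at the transition state of the exo meta path, and C6-C7 is further along than C3-O1 at the transition state of the endo meta path. At the transition state of the endo ortho path, C3-C7 is further along than C6-O1. Setting the paths side by side on the pair of forming bonds, in rising order of the synchronicity at the transition state: the endo meta path, 0.60, and the exo meta path, 0.60, about the same; the endo ortho path, 0.81, and the exo ortho path, 0.85, about the same.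

Now the furan termini, the carbon with the methoxy group and the carbon with the hydrogen. The exo meta transition state carries a charge of 0.48 e on C3 at the transition state of the exo meta path beside a charge of 0.02 e on C6. The endo meta transition state carries a charge of 0.48 e on C3 at the transition state of the endo meta path beside a charge of 0.02 e on C6. The endo ortho transition state carries a charge of 0.34 e on C3 at the transition state of the endo ortho path beside a charge of 0.17 e on C6. The exo ortho transition state carries a charge of 0.35 e on C3 at the transition state of the exo ortho path beside a charge of 0.17 e on C6.

Then the two aldehyde atoms. At the carbon end, in rising order of the charge on C7 at the transition state: the exo ortho path, 0.11 e, and the endo ortho path, 0.12 e, about the same; the endo meta path, 0.15 e, and the exo meta path, 0.15 e, about the same. At the oxygen end, in rising order of the charge on O1 at the transition state: the endo meta path, -0.56 e, and the exo meta path, -0.56 e, about the same; the endo ortho path, -0.49 e, and the exo ortho path, -0.48 e, about the same.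

Does the charge on C7 go along with the barrier here?

Among the four paths, in every pair that differs in both, the lower barrier in electronic energy above the separated molecules at ωB97M-V/def2-TZVP//B3LYP-D3(BJ)/def2-SVP in the gas phase goes with the more positive charge on C7 at the transition state; in one further pair the barrier differs though that charge does not.

Now the products. For the four bridged adducts, in rising order of the reaction energy in electronic energy between the separate, relaxed molecules of the two sides at ωB97M-V/def2-TZVP//B3LYP-D3(BJ)/def2-SVP in the gas phase: the exo meta path, -5.9 kcal/mol, and the endo meta path, -5.3 kcal/mol, about the same; the exo ortho path, -1.3 kcal/mol, and the endo ortho path, -0.7 kcal/mol, about the same.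

Does the reaction energy go along with the barrier here?

Among the four paths, in every pair that differs in both, the lower barrier in electronic energy above the separated molecules at ωB97M-V/def2-TZVP//B3LYP-D3(BJ)/def2-SVP in the gas phase goes with the lower reaction energy between the separate, relaxed molecules of the two sides; in one further pair the barrier differs though the reaction energy does not.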